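Notes on one step, groups first: `Cl[C:8]#[N+:4][N-:3]c1ccccc1.CC(C)[C:5]#[CH:6]>>CC(C)[c:5]1[c:8](Cl)[n:4][n:3](-c2ccccc2)[cH:6]1`. On the left, a chlorine sits directly on C8, and C8 is drawn with a triple bond to N4, which carries the formal plus charge. Next along the chain comes N3, with the formal minus charge and a phenyl ring on it. In the other partner, C5 and C6 are joined by a triple bond; C5 bears an isopropyl group and C6 bears only a hydrogen. On the right, all five of these atoms sit in one ring, and each group has stayed on its atom: chlorine on C8, phenyl on N3, isopropyl on C5, hydrogen on C6. N4 carries no group at all.

The step drawn here, read from left to right, is a 1,3-dipolar cycloaddition of a nitrile imine to an alkyne.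

Two bonds form, C8-C5 and N3-C6, so the isopropyl-bearing carbon ends up beside the chlorine-bearing carbon, and the hydrogen-bearing carbon beside the phenyl-bearing nitrogen. C5-C6 and C8-N4 are each drawn as a triple bond on the left and as a ring bond on the right. At the saddle point the reacting atoms form a ring of five atoms. That saddle point and the minima on both sides were optimised at B3LYP-D3(BJ)/def2-SVP in the gas phase; every other level in these notes is a single point on those structures.

Open questions for later me. How high is the barrier at the level that found the structures? What changes when the count starts from the complex of the two partners? And what does each further level give for this saddle point and for the reaction energy?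

The setting, unless another is named: electronic energy, B3LYP-D3(BJ)/def2-SVP, the gas phase, with a barrier measured from the separated molecules. For the saddle point, the calculation finds a barrier of 1.1 kcal/mol in electronic energy above the separated molecules at B3LYP-D3(BJ)/def2-SVP in the gas phase. The two partners also have a complex on the way in, and for that start the path has a barrier of 6.4 kcal/mol in electronic energy above the complex of the two partners at B3LYP-D3(BJ)/def2-SVP in the gas phase. Counted from the complex of the two partners the barrier in electronic energy at B3LYP-D3(BJ)/def2-SVP in the gas phase is 5.3 kcal/mol higher than counted from the separated molecules. The depth of the complex is no sharp number here: in a double-zeta basis close partners borrow each other's basis functions, and that lowers both the complex and the transition state by a few kcal/mol against the separated molecules. The full step carries a reaction energy that comes to -113.8 kcal/mol in electronic energy between the separate, relaxed molecules of the two sides at B3LYP-D3(BJ)/def2-SVP in the gas phase.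

Now the single points, one level at a time. Next comes B3LYP/def2-SVP, and for the saddle point the calculation has a barrier of 8.4 kcal/mol in electronic energy above the separated molecules at B3LYP/def2-SVP//B3LYP-D3(BJ)/def2-SVP in the gas phase. Set against B3LYP-D3(BJ)/def2-SVP, B3LYP/def2-SVP//B3LYP-D3(BJ)/def2-SVP raises the barrier, counted from the separated molecules, by 7.3 kcal/mol; both barriers are in electronic energy in the gas phase. The product end of the path carries a reaction energy that comes to -105.7 kcal/mol in electronic energy between the separate, relaxed molecules of the two sides at B3LYP/def2-SVP//B3LYP-D3(BJ)/def2-SVP in the gas phase.

The last single point uses those same structures, and here the saddle point stands at a barrier of 5.2 kcal/mol in electronic energy above the separated molecules at ωB97M-V/def2-TZVP//B3LYP-D3(BJ)/def2-SVP in the gas phase. Set against B3LYP-D3(BJ)/def2-SVP, ωB97M-V/def2-TZVP//B3LYP-D3(BJ)/def2-SVP raises the barrier, counted from the separated molecules, by 4.1 kcal/mol; both barriers are in electronic energy in the gas phase. For the full step this level leaves a reaction energy that comes to -116.4 kcal/mol in electronic energy between the separate, relaxed molecules of the two sides at ωB97M-V/def2-TZVP//B3LYP-D3(BJ)/def2-SVP in the gas phase.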